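The diene `[CH2:5]=[CH:7]/[CH:6]=[CH:4]/C` carries a methyl group on C4, one end of its four-carbon chain; the other end, C5, is a plain methylene. In the alkene `[CH2:2]=[CH:1]C(=O)C(F)(F)F`, C1 bears a carbonyl group that is itself joined to a trifluoromethyl group, and C2 is an unsubstituted methylene end.

Which bonds must change to reach `C[C@H]1C=CCC[C@@H]1C(=O)C(F)(F)F`? Written with labels, the step is `C/[CH:4]=[CH:6]/[CH:7]=[CH2:5].O=C(C(F)(F)F)[CH:1]=[CH2:2]>>C[C@H:4]1[CH:6]=[CH:7][CH2:5][CH2:2][C@@H:1]1C(=O)C(F)(F)F`. Two bonds form: C5-C2 forms between the two methylene ends, and C4-C1 forms between the two substituted carbons. C7-C6 rises to a double bond. C5-C7, C6-C4 and C2-C1 each drop to a single bond. The product is a cyclohexene in which the methyl group and the trifluoroacetyl group stand on neighbouring ring carbons.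

What does the saddle point look like? The reacting atoms form a ring of six atoms there, the diene is s-cis and the approach is exo. The saddle point and the minima on both sides were optimised at B3LYP-D3(BJ)/def2-SVP in the gas phase; every other level named below is a single point on those structures.

How high is the barrier, and how does the number differ from one level to the next? A convention comes before any energy: what follows is electronic energy at B3LYP-D3(BJ)/def2-SVP in the gas phase wherever nothing else is named, with each barrier counted from the separated molecules.

At the level of the geometries themselves, the calculation finds a barrier of 4.7 kcal/mol in electronic energy above the separated molecules at B3LYP-D3(BJ)/def2-SVP in the gas phase. With the other basis set, the saddle point has a barrier of 3.8 kcal/mol in electronic energy above the separated molecules at B3LYP-D3(BJ)/6-31G(d)//B3LYP-D3(BJ)/def2-SVP in the gas phase. The third level yields a barrier of 8.0 kcal/mol in electronic energy above the separated molecules at M06-2X/6-31G(d)//B3LYP-D3(BJ)/def2-SVP in the gas phase.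

How much energy does ring closure set free? For the geometry's own level the computed answer is a reaction energy of -44.6 kcal/mol in electronic energy between the separate, relaxed molecules of the two sides at B3LYP-D3(BJ)/def2-SVP in the gas phase. Next comes a reaction energy of -44.5 kcal/mol in electronic energy between the separate, relaxed molecules of the two sides at B3LYP-D3(BJ)/6-31G(d)//B3LYP-D3(BJ)/def2-SVP in the gas phase. The remaining single point gives a reaction energy of -50.5 kcal/mol in electronic energy between the separate, relaxed molecules of the two sides at M06-2X/6-31G(d)//B3LYP-D3(BJ)/def2-SVP in the gas phase.

What are the shifts of the barrier against the geometry's own level? Taking the levels in the same order, in electronic energy in the gas phase, the change from B3LYP-D3(BJ)/def2-SVP to B3LYP-D3(BJ)/6-31G(d)//B3LYP-D3(BJ)/def2-SVP moves the barrier, counted from the separated molecules, by 0.9 kcal/mol, which counts as about the same. For the remaining level, in electronic energy in the gas phase, the change from B3LYP-D3(BJ)/def2-SVP to M06-2X/6-31G(d)//B3LYP-D3(BJ)/def2-SVP raises the barrier, counted from the separated molecules, by 3.3 kcal/mol.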